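`C/[N:6]=[N+:9](\C)[N-:7]c1cccc(F)c1.Cl[C:5]#[CH:2]`

The ring of atoms where the bonds change has five members, N6, N9 and N7 on one side and C5 and C2 on the other, in this reaction: `C/[N:6]=[N+:9](\C)[N-:7]c1cccc(F)c1.Cl[C:5]#[CH:2]>>C[N:6]1[N:9](C)[N:7](c2cccc(F)c2)[C:5](Cl)=[CH:2]1`. One molecule is an open chain of three nitrogens. N6, at one end, carries a methyl group and is drawn double-bonded to N9. N9, the middle atom, carries the second methyl group and the formal plus charge. N7, at the other end, carries the formal minus charge and a phenyl ring with a fluorine meta to the attachment point. The partner is chloroethyne, a two-carbon alkyne: C5 bears the chlorine, C2 bears the hydrogen, and the triple bond joins them. Two bonds form and none breaks. The methyl-bearing end nitrogen bonds to the hydrogen-bearing carbon as N6-C2 forms, and in the same step the aryl-bearing end nitrogen bonds to the chlorine-bearing carbon as N7-C5 forms. N6-N9 drops to a single bond, and C2-C5 goes from triple to double. New in the product is a neutral five-membered ring of three nitrogens and two carbons, with the formal charges gone.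

For this reaction's class there is a card (the numbers of one class's reactions, counted together), made from 47 reactions that we computed ourselves; as drawn, each is a 1,3-dipolar cycloaddition of an azimine to an alkyne; without exception they pair an azimine that bears methyl groups on its middle nitrogen and one end nitrogen and a group on the other, with a terminal alkyne; for each the path counted is the one that bonds the substituted carbon of the alkyne to the end nitrogen of the dipole that bears no methyl group; in all they have 15 to 19 non-hydrogen atoms. Energies are electronic energies at ωB97M-V/def2-TZVP//B3LYP-D3(BJ)/def2-SVP in the gas phase; a barrier counts from the separated molecules. On the card the middle eight tenths of the barriers run from 11.3 kcal/mol to 17.7 kcal/mol, around a median of 15.1 kcal/mol. The card's test on itself: each member is left out in turn and given the median of the others; the mean absolute error is 2.4 kcal/mol, and 51% of the estimates lie within two kcal/mol. The other members' median gives this reaction 15.0 kcal/mol. The calculation on this reaction itself puts the barrier at 15.7 kcal/mol. This barrier lies inside the span in which eight of ten of the card's barriers lie. At 0.7 kcal/mol too low, the estimate's miss is smaller than the card's mean error of 2.4 kcal/mol. At the saddle point, the card has N6-C2 between 1.96 Å and 2.06 Å in eight of ten reactions and estimates 2.01 Å; calculated: 2.05 Å; the card has N7-C5 between 2.24 Å and 2.46 Å in eight of ten reactions and estimates 2.33 Å; calculated: 2.31 Å. Of the two forming bonds, estimate and calculation have the same one as the longer: N7-C5.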